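A: In `O=[C:7]([CH:6]=[N+:5]=[N-:2])[CH2:9]Cc1c(F)c(F)c(F)c(F)c1F>>[N:2]#[N:5].O=[C:7]=[CH:6][CH2:9]Cc1c(F)c(F)c(F)c(F)c1F`, C9-C6 forms, C9-C7 breaks and C6-N5 breaks: those are the bonds that have to be made and broken.

B: And the bonds that stay but change?

A: C7-C6 rises to a double bond, and N5-N2, drawn double in the reactant, is drawn triple in the dinitrogen product.

B: Take me through the reactant atom by atom.

A: C7 is the carbonyl carbon, and it bears the oxygen and two carbons, C6 and C9. C6 is the diazo carbon, with one hydrogen, and it is joined to N5, which carries the formal positive charge. N5 is joined to the terminal N2, which carries the formal negative charge. C9 is a methylene carbon, and the chain runs on from it through a second methylene to a benzene ring with five fluorines.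

B: What becomes of the carbon skeleton?

A: In the reactant C7 stands between C6 and C9. In the ketene `O=[C:7]=[CH:6][CH2:9]Cc1c(F)c(F)c(F)c(F)c1F` C6 stands between C7 and C9. C9 has changed its partner from C7 to C6, and C6 keeps its hydrogen and carries C9 where it carried N5. C7 ends with two neighbours, the oxygen and C6. This is a Wolff rearrangement.

B: And the nitrogens?

A: N5 and N2 stay bonded to each other and leave as `N#N`. Neither product bears a formal charge.

B: Does the ring take part?

A: No ring bond stands among those that change, and the five carbon-fluorine bonds stay as drawn. C9 takes the second methylene and the ring with it.

B: How high is the barrier for this step?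

A: Energies are electronic, at B3LYP-D3(BJ)/def2-SVP; the barrier is counted from the minimum at the reactant end of the path; each number in a solvent rests on single points at the gas-phase geometries and is set against the gas phase; 0.5 kcal/mol or less counts as about the same. The calculation gives the step a barrier of 44.7 kcal/mol in the gas phase.

B: Acetonitrile lowers the barrier by 0.5 kcal/mol in the conductor-like model and raises it by 0.1 kcal/mol in SMD: both count as about the same as in the gas phase.

A: Toluene lowers the barrier by 0.3 kcal/mol in the conductor-like model and raises it by 0.8 kcal/mol in SMD: the first counts as about the same as in the gas phase.

B: Acetonitrile and toluene leave the barrier about where the other does, 0.2 kcal/mol apart, both in the conductor-like model.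

A: By charge is meant the IAO charge.

B: The labelled atoms are, as drawn, the diazo carbon C6, its nitrogens N5 and N2, the carbonyl carbon C7 and the methylene carbon C9, and at them C9-C6 forms, C9-C7 and C6-N5 break, C7-C6 rises to a double bond, and N5-N2, drawn double, is drawn triple in the product.

A: Signs aside, the labelled atoms bear 0.35 e less charge at the transition state than at the reactant end of the path. Of every 100 steps computed alike whose labelled atoms bear over 0.10 e less charge, signs aside, at the transition state, acetonitrile in the conductor-like model lowers the barrier in 31, leaves it about the same in 35 and raises it in 34: this step is one of the 35 with about the same barrier; in SMD acetonitrile leaves this step's barrier about the same. With the geometries unchanged, a better level, ωB97M-V/def2-TZVP, gives this step a gas-phase barrier of 34.6 kcal/mol.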